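Looking at `CC/[N:2]=[C:6](\C1OCCO1)[N:7](C)[C:5](C)=O>>CC[N:2](/[C:6](C1OCCO1)=[N:7]/C)[C:5](C)=O`, the forecaster thought the two nitrogens would be almost interchangeable partners. As drawn, from left to right, this step is a 1,3-shift of an acyl group between the two nitrogens of an amidine.

Reading the drawing first. The acetyl carbon C5 sits on N7 in the reactant and on N2 in the product. N7 carries a methyl group and N2 an ethyl group. C6 is joined to both nitrogens and bears a five-membered dioxolane ring, drawn alike on both sides. C5-N2 forms and C5-N7 breaks. N7-C6 rises to a double bond and C6-N2 drops to a single bond.

With only an ethyl and a methyl group to tell the two ends apart, the forecaster reasoned that reactant and product would lie very close in energy. It reasoned that the transition state should therefore lie midway between them. The forecaster pictured C5 pinched between the two nitrogens at that point. The forecaster assumed that the lone pair of N2 would act as the nucleophile. The forecaster argued that poor orbital overlap in this arrangement would push the barrier up. The carbonyl on C5 should ease that cost by supporting partial tetrahedral character at the migrating carbon. The forecaster judged that the amidine was well set up for the attack, and it expected the barrier to come out a little lower for that. For the two partial bonds at C5 the forecaster expected almost equal lengths. It reasoned that the forming bond would be marginally the longer of the two since the ethyl group would make N2 a shade harder to reach.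

Now the saddle point. The calculation locates it with a single imaginary frequency of 232i cm-1. Of the stretching of the two forming and breaking bonds in the imaginary mode, C5-N7 makes up 66%.

Start with the bond on its way out. C5-N7 begins with a C5-N7 distance of 1.40 Å at the reactant end of the path. The optimised transition state has a C5-N7 distance of 1.76 Å at the transition state, and the forecast of 1.92 Å for C5-N7 came out 0.16 Å too long.

Then the incoming bond. The same structure shows a C5-N2 distance of 1.66 Å, and the forecast of 1.96 Å for C5-N2 came out 0.30 Å too long. The guess that the forming bond would be the longer of the two does not hold: it is the shorter. This bond ends the path with a C5-N2 distance of 1.40 Å at the product end of the path.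

How far has each bond come? Charges are IAO charges and bond orders are Wiberg bond orders in the IAO basis, at B3LYP-D3(BJ)/def2-SVP. The saddle point has a bond order of 0.65 for C5-N2 at the transition state and a bond order of 0.54 for C5-N7. Inside the amidine unit the computed values are a bond order of 1.45 for N7-C6 and a bond order of 1.41 for C6-N2. On the nitrogens, N2 starts with a charge of -0.28 e on N2 at the reactant end of the path and then carries a charge of -0.22 e on N2 at the transition state. N7 starts with a charge of -0.18 e on N7 at the reactant end of the path and then carries a charge of -0.25 e on N7 at the transition state.

Now the progress figures. C5-N2 has made 57% of its change in bond order, and C5-N7 has made 53% of its change in bond order. On average the two forming and breaking bonds stand at 55% of their change in bond order. The blind forecast that the transition state would be central holds: the transition state is central. C5-N2 and C5-N7 are about equally far along at the transition state.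

What does the climb cost? The level is ωB97X-D/def2-SVP//B3LYP-D3(BJ)/def2-SVP in the gas phase and the energies are given in electronic energy, unless something else is named; a barrier is counted from the minimum at the reactant end of the path. On the geometries optimised at B3LYP-D3(BJ)/def2-SVP, the saddle point's and those of the minima on both sides, the barrier in electronic energy above the minimum at the reactant end of the path in the gas phase comes to 29.3 kcal/mol at B3LYP-D3(BJ)/def2-SVP, 30.2 kcal/mol at B3LYP/6-31G(d), 29.9 kcal/mol at B3LYP-D3(BJ)/def2-TZVP, 29.7 kcal/mol at ωB97X-D/def2-TZVP and 28.9 kcal/mol at ωB97X-D/def2-SVP. The blind forecast of 30.0 kcal/mol for the barrier in electronic energy above the minimum at the reactant end of the path at ωB97X-D/def2-SVP//B3LYP-D3(BJ)/def2-SVP in the gas phase came out 1.1 kcal/mol too high, which counts as a hit.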